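`C[Si](C)(C)C[C:1](=O)[O:4]/[CH:5]=[N:2]/C>>C[Si](C)(C)C[C:1](=O)[N:2](C)[CH:5]=[O:4]`

`C/[N:2]=[CH:5]/[O:4][CH:1]=O>>C[N:2]([CH:5]=[O:4])[CH:1]=O`

One class holds both reactions shown: taken from left to right as drawn, either one is a Mumm rearrangement.

Single change between the two: the hydrogen member has a hydrogen atom where the (trimethylsilyl)methyl member has a (trimethylsilyl)methyl group. Each left-hand side is one molecule: C1 carries its carbonyl oxygen and is bonded to O4, O4 is bonded to C5, and C5 is double-bonded to N2, which bears a methyl group. Each right-hand side is also one molecule, an imide: N2 keeps that methyl group and is bonded to both C1 and C5, and O4 is now the carbonyl oxygen on C5. The bond changes are the same for both members. N2-C1 forms and O4-C1 breaks. C5-O4 rises to a double bond, and C5-N2 drops to a single bond. Now the position of the group, on each side of the arrow. C1 is one of the atoms whose bonds change, and the group stands directly on it, left and right. In the (trimethylsilyl)methyl member the methylene carbon is the atom bonded to C1; the silicon is one atom further off, bonded to that methylene and to three methyl groups.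

Reactants and products keep the structures optimised at B3LYP-D3(BJ)/def2-SVP, where their harmonic frequencies are computed as well; both reaction energies are defined alike: the difference between the reactant and the product, each at its lowest located minimum, with the left-hand side subtracted; lower means further towards the negative; at 1.0 kcal/mol or less apart, two reaction energies are too close to call; the reaction energies compared come from the single level B3LYP-D3(BJ)/def2-SVP, for the gas phase; each free energy is that of ideal gases at 1 atm and 298.15 K.

In electronic energy, -20.5 kcal/mol is computed as the reaction energy of the (trimethylsilyl)methyl member, -23.0 kcal/mol as that of the hydrogen member: the hydrogen member is lower in reaction energy by 2.5 kcal/mol.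

The reaction energies in free energy are -19.2 kcal/mol (the (trimethylsilyl)methyl member) and -22.0 kcal/mol (the hydrogen member); the difference comes to 2.8 kcal/mol, and the lower value belongs to the hydrogen member.

The hydrogen member's reaction energy less the (trimethylsilyl)methyl member's equals the energy of an exchange on paper, in which the hydrogen member's reaction runs forwards and the (trimethylsilyl)methyl member's backwards.

The step from electronic energy to free energy changes the reaction energy of the (trimethylsilyl)methyl member by +1.3 kcal/mol and that of the hydrogen member by +1.0 kcal/mol; the difference between the two changes by 0.3 kcal/mol, from -2.5 kcal/mol to -2.8 kcal/mol.

Within the class (136 counted pairs from 109 reactions), signs aside, the median is 1.6 kcal/mol for a reaction energy's shift and 0.6 kcal/mol for a difference's change, and 1.0 kcal/mol bounds the change in eight pairs out of ten; ranking is possible in electronic energy for 96 pairs: in free energy the ranking comes out the same in 91, opposite in none, too close to call in 5; this pair was itself counted.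

For one more pair from the class, take the difference in free energy to be its value in electronic energy: within 1.0 kcal/mol of that value eight times out of ten; in 91 of the 96 ranked pairs the lower member stays the same; the 0.6 kcal/mol of a difference compares with 1.6 kcal/mol for a reaction energy on its own: at least double; the 1.0 kcal/mol reflects how the differences scatter, not how accurate the harmonic treatment is.

Carried over unchanged, this pair's difference would be off by 0.3 kcal/mol, within the 1.0 kcal/mol allowed; in electronic energy as in free energy, the lower reaction energy belongs to the hydrogen member.

How often such an estimate holds was counted on some computed cases of the class; for further cases it may hold less often.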